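How high is the barrier of `CNC(=O)/[CH:6]=[CH:5]/[CH:7]=[CH:4]/COC[CH:9]=[CH2:1]>>CNC(=O)[C@@H:6]1[CH2:1][C@H:9]2COC[C@@H:4]2[CH:7]=[CH:5]1`, and how much does that number depend on the level of theory?

Start with the bonds. Two have to be made, C4-C9 and C6-C1, and nothing is drawn as broken outright. C9-C1 drops to a single bond, C4-C7 drops to a single bond, C5-C6 drops to a single bond, and C7-C5 rises to a double bond. The product has a six-membered ring through C6, C1, C9, C4, C7 and C5, fused at C4-C9 to a five-membered ring that holds the oxygen. The methylamide group stays on C6. The step drawn here, read from left to right, is an intramolecular Diels-Alder reaction.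

The geometry work for this step was done at B3LYP-D3(BJ)/def2-SVP: the saddle point and the minima on both sides were optimised there. The optimised saddle point has a trans ring fusion. Every other level is a single point on those same geometries. Two questions are open. What does going from the geometry's own level to each other level do to the barrier? And how high is the barrier at each level? Unless something else is named, an energy here is an electronic energy at B3LYP-D3(BJ)/def2-SVP in the gas phase and a barrier is counted from the reactant at its lowest located minimum.

Take the levels one functional after another and, within a functional, one basis set after another. With B3LYP-D3(BJ)/def2-SVP as the reference, M06-2X/6-311+G(d,p)//B3LYP-D3(BJ)/def2-SVP gives a barrier, counted from the reactant at its lowest located minimum, that is 2.9 kcal/mol higher, in electronic energy in the gas phase. Then, for the second basis set, with B3LYP-D3(BJ)/def2-SVP as the reference, M06-2X/6-31G(d)//B3LYP-D3(BJ)/def2-SVP gives a barrier, counted from the reactant at its lowest located minimum, that is 1.7 kcal/mol higher, in electronic energy in the gas phase. The next functional also comes with two basis sets. With B3LYP-D3(BJ)/def2-SVP as the reference, PBE0-D3(BJ)/def2-SVP//B3LYP-D3(BJ)/def2-SVP gives a barrier, counted from the reactant at its lowest located minimum, that is 2.3 kcal/mol lower, in electronic energy in the gas phase. In the same way, with B3LYP-D3(BJ)/def2-SVP as the reference, PBE0-D3(BJ)/def2-TZVP//B3LYP-D3(BJ)/def2-SVP gives a barrier, counted from the reactant at its lowest located minimum, that is 1.4 kcal/mol lower, in electronic energy in the gas phase. One level remains. With B3LYP-D3(BJ)/def2-SVP as the reference, ωB97M-V/def2-TZVP//B3LYP-D3(BJ)/def2-SVP gives a barrier, counted from the reactant at its lowest located minimum, that is 4.0 kcal/mol higher, in electronic energy in the gas phase.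

Now the barriers themselves, in the same order of levels. With the saddle point and the minima on both sides kept as optimised at B3LYP-D3(BJ)/def2-SVP, the barrier in electronic energy above the reactant at its lowest located minimum in the gas phase comes to 22.6 kcal/mol at B3LYP-D3(BJ)/def2-SVP, 25.5 kcal/mol at M06-2X/6-311+G(d,p), 24.3 kcal/mol at M06-2X/6-31G(d), 20.3 kcal/mol at PBE0-D3(BJ)/def2-SVP, 21.2 kcal/mol at PBE0-D3(BJ)/def2-TZVP and 26.6 kcal/mol at ωB97M-V/def2-TZVP.

How far does the step run from reactant to product at each level? The calculation starts with a -29.5 kcal/mol reaction energy between the reactant and the product, each at its lowest located minimum, in electronic energy at B3LYP-D3(BJ)/def2-SVP in the gas phase. Next stands a -32.1 kcal/mol reaction energy between the reactant and the product, each at its lowest located minimum, in electronic energy at M06-2X/6-311+G(d,p)//B3LYP-D3(BJ)/def2-SVP in the gas phase. Then comes a -35.5 kcal/mol reaction energy between the reactant and the product, each at its lowest located minimum, in electronic energy at M06-2X/6-31G(d)//B3LYP-D3(BJ)/def2-SVP in the gas phase. After that stands a -40.3 kcal/mol reaction energy between the reactant and the product, each at its lowest located minimum, in electronic energy at PBE0-D3(BJ)/def2-SVP//B3LYP-D3(BJ)/def2-SVP in the gas phase. The second basis set of that functional brings a -36.2 kcal/mol reaction energy between the reactant and the product, each at its lowest located minimum, in electronic energy at PBE0-D3(BJ)/def2-TZVP//B3LYP-D3(BJ)/def2-SVP in the gas phase. The remaining level brings a -34.2 kcal/mol reaction energy between the reactant and the product, each at its lowest located minimum, in electronic energy at ωB97M-V/def2-TZVP//B3LYP-D3(BJ)/def2-SVP in the gas phase.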